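What sits at the reacting atoms in `C=[CH2:8].C[C:9](=O)[NH2:7]>>C[CH:9]=O.C=[CH:8][NH2:7]`? On C9 you see a methyl group, a doubly bonded oxygen and N7, the nitrogen of an amino group that carries two hydrogens. On C8 you see H8, one further hydrogen and a double bond to an unlabelled methylene end. Sorted by what happens to the bonds, this step stands with steps that start from two molecules, from a public data set, recomputed alike, in which likewise a carbon-hydrogen bond forms, a carbon-nitrogen bond forms, a carbon-hydrogen bond breaks and a carbon-nitrogen bond breaks. The sorting looks at the changing bonds and at which of them share an atom, at nothing beyond in the molecules; the members hold up to 9 non-hydrogen atoms. What are these two molecules, then? The one with C8 is ethene, `C=[CH2:8]`, and the one with C9 is acetamide, `C[C:9]([NH2:7])=O`. Each of the two reacting carbons, C8 and C9, carries a double bond as drawn. Which bonds change between the named atoms? C8-H8 breaks, C9-N7 breaks, C9-H8 forms and N7-C8 forms. And the shape of the crossing? At the saddle point C8, H8, C9 and N7 form a ring of four atoms. What stands on the right? You get acetaldehyde, `C[CH:9]=O`, with H8 new on C9, and vinylamine, `C=[CH:8][NH2:7]`, with the amino group new on C8. Counted from the separated molecules: electronic energies, gas phase, geometries from B3LYP-D3(BJ)/def2-SVP throughout. This step's barrier is 82.4 kcal/mol at B3LYP/def2-SVP and 77.5 kcal/mol at B3LYP-D3(BJ)/def2-SVP: it moves by -4.9 kcal/mol. Eight of ten of the 60 steps of its class computed alike show a move between -8.8 kcal/mol and -4.9 kcal/mol, with a median of -6.4 kcal/mol: this step lies at the upper edge of that span. For a next step computed alike expect the barrier at B3LYP-D3(BJ)/def2-SVP within 2.4 kcal/mol of its barrier at B3LYP/def2-SVP plus the class's median: in the class itself that held for eight of ten or more of the steps. If nothing is added, this step's barrier at B3LYP/def2-SVP is 4.9 kcal/mol off the one at B3LYP-D3(BJ)/def2-SVP; the sum with the median, 76.0 kcal/mol, is 1.5 kcal/mol off, within the allowance. This step is one of the 60 steps counted.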